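The question is what barrier each of the two orientations has when `[N-]=[N+]=O` adds across the triple bond of `CC#Cc1ccc(C(C)=O)cc1`, and how their transition states compare.

Start with the groups on the reacting atoms. In the alkyne, drawn with labels as `CC(=O)c1ccc([C:1]#[C:4]C)cc1`, C1 carries an aryl ring, and that ring bears an acetyl group para to C1. C4, the other alkyne carbon, carries a methyl group. Each alkyne carbon has one substituent, and the two substituents are different, so the two ends of the triple bond can be told apart. In the partner, drawn as `[N-:2]=[N+:3]=[O:7]`, three atoms stand in a chain: N2 at one end, N3 in the middle and O7 at the other end. N2 bears the formal negative charge, N3 bears the formal positive charge, and O7 bears none. The two end atoms N2 and O7 are the ones that take up new bonds.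

Each end of the chain must find one alkyne carbon, and that gives a fork. Path 2 is drawn as `[N-:2]=[N+:3]=[O:7].CC(=O)c1ccc([C:1]#[C:4]C)cc1>>CC(=O)c1ccc(-[c:1]2[o:7][n:3][n:2][c:4]2C)cc1`: O7-C1 forms and N2-C4 forms, which puts oxygen on the aryl-bearing carbon. Its product is `CC(=O)c1ccc(-c2onnc2C)cc1`. Path 1 is drawn as `[N-:2]=[N+:3]=[O:7].CC(=O)c1ccc([C:1]#[C:4]C)cc1>>CC(=O)c1ccc(-[c:1]2[n:2][n:3][o:7][c:4]2C)cc1`: O7-C4 forms and N2-C1 forms, which puts nitrogen on the aryl-bearing carbon. Its product is `CC(=O)c1ccc(-[c:1]2[n:2][n:3][o:7][c:4]2C)cc1`. Both products hold a ring of five atoms: C1, C4, N2, N3 and O7. Each path makes two new bonds, and the paths differ in which end of the chain goes to which carbon.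

The forecaster reasoned that the filled alkyne orbital would feed the empty orbital of the partner. The forecaster thought that N2 would be the end that accepts electrons readily and that O7 would lag in bonding. The forecaster argued that the aryl ring would polarize the triple bond and put the larger filled lobe on C4. It reasoned that the ring would also delocalize any charge developing on C1. The forecaster judged that N2 should begin bonding to C4 and that C1 should carry the developing charge beside the ring. The forecaster thought that path 1 would fight the polarization of the alkyne and would leave the charge on the methyl carbon. It reasoned that the acetyl group would make C1 a poorer partner for N2. The forecaster expected that path 2 would have the lower barrier.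

Unless the sentence names something else, read every energy as electronic energy at ωB97M-V/def2-TZVP on geometries from B3LYP-D3(BJ)/def2-SVP in the gas phase and every barrier as measured from the complex of the two partners. On the two barriers: the blind forecast that path 2 would have the lower barrier does not hold: the barrier in electronic energy above the complex of the two partners at ωB97M-V/def2-TZVP//B3LYP-D3(BJ)/def2-SVP in the gas phase on path 1, 33.1 kcal/mol, and that on path 2, 33.1 kcal/mol, are about the same.

Now each path at its saddle point. At the transition state of each path the reacting atoms form a ring of five atoms. Path 1 has 2.16 Å for O7-C4 and 2.07 Å for N2-C1 at the transition state of path 1. Path 2, with the ends of the chain on the opposite carbons, has 2.20 Å for O7-C1 and 2.01 Å for N2-C4 at the transition state of path 2.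

And the gap between the two barriers? The barrier in electronic energy above the complex of the two partners at ωB97M-V/def2-TZVP//B3LYP-D3(BJ)/def2-SVP in the gas phase of path 2 and that of path 1 lie 0.0 kcal/mol apart, which counts as about the same. Path 2 and path 1 lie too close to name a winner.

How far have the bonds come? By bond order is meant the Wiberg bond order in the IAO basis, at B3LYP-D3(BJ)/def2-SVP. The two paths are about the same in the mean share of their change in bond order that the two forming bonds have made and the synchronicity, all at the transition state. As for the position on the path, the transition state is early in both paths.

Next come the ends of the paths, the two products drawn above. The reaction energy in electronic energy between the minima at the two ends of the path at ωB97M-V/def2-TZVP//B3LYP-D3(BJ)/def2-SVP in the gas phase on path 2, -41.2 kcal/mol, is higher than that on path 1, -42.4 kcal/mol.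

For a second reading of the same two saddle points, path 1 has a barrier of 29.2 kcal/mol in electronic energy above the complex of the two partners at B3LYP-D3(BJ)/def2-SVP in the gas phase on path 1. Path 2 has a barrier of 29.0 kcal/mol in electronic energy above the complex of the two partners at B3LYP-D3(BJ)/def2-SVP in the gas phase on path 2.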